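`CCOc1ccc[c:3]([N+:8]#[C-:6])c1`

On the left of the arrow stand a benzene ring and its two groups: an ethoxy group, bound through oxygen, and an isocyanide group, bound to the ring carbon C3 through N8. The step as drawn is `CCOc1ccc[c:3]([N+:8]#[C-:6])c1>>CCOc1ccc[c:3]([C:6]#[N:8])c1`. The step drawn here, read from left to right, is a rearrangement of an isocyanide to a nitrile. One molecule stands on each side of the arrow, and the two hold the same atoms: they are isomers. C3 is the reacting ring carbon, and its two ring neighbours each bear a hydrogen atom, with no substituent next to it. The ethoxy group stands one ring carbon away from C3, in the meta relation to the isocyanide group. Within that group, N8 carries a formal positive charge and is bonded to C3 and C6. C6 is the terminal atom, carries a formal negative charge, and is bonded to N8 alone. A triple bond joins these two atoms on both sides of the arrow, and it stands outside the bonds that change. Two bonds do change between the labelled atoms: C3-N8 breaks and C3-C6 forms. The atoms of the ethoxy group and the remaining ring positions are drawn alike on both sides. What is new in the product is the bond from the ring to carbon: C3 now bears C6, N8 is the terminal atom, and C6 and N8 carry no formal charge, as the atoms of a cyano group. Electronic energies in the gas phase, barriers from the reactant at its lowest located minimum; both levels on geometries from B3LYP-D3(BJ)/def2-SVP. Between B3LYP/def2-SVP and B3LYP-D3(BJ)/def2-SVP this step's barrier moves by -0.4 kcal/mol: from 43.4 kcal/mol to 43.0 kcal/mol. Among the 192 steps of its class computed alike the median move is +0.2 kcal/mol; between -0.1 kcal/mol and +0.4 kcal/mol lie eight of ten: this step lies under the lower end of that span. A small median move, +0.2 kcal/mol: on a next step of this class computed alike allow for 0.3 kcal/mol around the barrier at B3LYP/def2-SVP with the median added: so near the sum came to the barrier at B3LYP-D3(BJ)/def2-SVP in eight of ten or more of these steps. On this step itself 43.4 kcal/mol with the median added gives 43.6 kcal/mol, 0.6 kcal/mol from the 43.0 kcal/mol at B3LYP-D3(BJ)/def2-SVP: outside that allowance.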